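I begin at the reactant end of the path, with the structures as drawn: `C/[N+:2]([CH2-:7])=[CH:4]\C#N.COC[N:6]=[CH2:3]>>COC[N:6]1[C@@H:4](C#N)[N:2](C)[CH2:7][CH2:3]1`. The step drawn here, read from left to right, is a 1,3-dipolar cycloaddition of an azomethine ylide to an imine. I take the left side now. One partner is `C/[N+:2]([CH2-:7])=[CH:4]\C#N`. N2 carries the formal plus charge and holds three things: a methyl group, the methylene end C7 and C4. C7 carries the formal minus charge. C4 carries the cyano group and one hydrogen, and it is drawn double to N2. The other partner is `COC[N:6]=[CH2:3]`. N6 is drawn double to the methylene end C3. N6 also carries the methoxymethyl group. That settles the left side.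

Now the right side, `COC[N:6]1[C@@H:4](C#N)[N:2](C)[CH2:7][CH2:3]1`. It holds a five-membered ring of two nitrogens and three carbons. It carries no formal charges. The methyl group, the cyano group and the methoxymethyl group all stay on the same atoms. I trace the ring: N6, C4, N2, C7, C3, and back to N6. So I can write down the changes. Two bonds form: C4-N6 and C7-C3. N6-C3 drops to a single bond, and so does N2-C4. C4 ends up bonded to both nitrogens. C3 ends up joined to C7 and N6. The path I follow is endo: the methoxymethyl group on N6 points to the side of N2, the middle atom of the dipole. That is all I can read from the drawings. The rest is for the calculation.

I need my terms fixed now. Unless something else is named, an energy here is an electronic energy at B3LYP-D3(BJ)/def2-SVP in the gas phase and a barrier is counted from the complex of the two partners. Also, bond orders are Wiberg bond orders in the IAO basis. Along the path I watch C4-N6 and C7-C3. At 24% of the stretch of the path in which the bonds change, the electronic energy at B3LYP-D3(BJ)/def2-SVP in the gas phase is 5.5 kcal/mol above the complex of the two partners, with C4-N6 at 2.61 Å (bond order 0.12), C7-C3 at 2.37 Å (0.21). Where does the transition state lie? The transition state is reached at 39% of the stretch of the path in which the bonds change. How high is it? In the calculation, the climb comes out as a barrier of 7.4 kcal/mol in electronic energy above the complex of the two partners at B3LYP-D3(BJ)/def2-SVP in the gas phase. Beside it stands a barrier of 9.6 kcal/mol in electronic energy above the complex of the two partners at ωB97M-V/def2-TZVP//B3LYP-D3(BJ)/def2-SVP in the gas phase. Is this transition state early or late? Early or late is judged here by the bond orders: on average the two forming bonds have come 32% of their way at the transition state (early under 40%, late over 60%), which makes it early; the place on the way, in per cent of the stretch, is a second measure. Along the path the bonds change in one stage. I go on with C4-N6 and C7-C3. At 50% of the stretch of the path in which the bonds change, the electronic energy at B3LYP-D3(BJ)/def2-SVP in the gas phase is 5.5 kcal/mol above the complex of the two partners, with C4-N6 at 2.37 Å (bond order 0.33), C7-C3 at 1.95 Å (0.62). At 50% of that stretch the path is not yet at its end: the energy there lies 41.6 kcal/mol above the minimum at the product end of the path. The calculation gives a reaction energy that comes to -36.1 kcal/mol in electronic energy between the minima at the two ends of the path at B3LYP-D3(BJ)/def2-SVP in the gas phase. For steps of this kind the more reliable ωB97M-V/def2-TZVP puts the reaction energy about 8 kcal/mol lower than B3LYP-D3(BJ)/def2-SVP does, which would make it about -44 kcal/mol for this step.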